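The question: for `CCOc1cc[n:4]cc1.[CH3:6][Br:9]>>CCOc1cc[n+:4]([CH3:6])cc1.[Br-:9]`, how long are the two changing bonds at the transition state, what does the step cost, and where on the path does the transition state stand?

The forecaster could see the structures, the bonds that change, the level and the medium, but it could see no number of the calculation. As drawn, from left to right, this step is a Menshutkin-type alkylation of an azine at nitrogen by an alkyl halide. Partner A is `CCOc1cc[n:4]cc1`, which bears N4, and partner B is `[CH3:6][Br:9]`, which bears C6 and Br9. N4 is the ring nitrogen of partner A, and the ethoxy group stands on the ring carbon opposite N4. C6 is the methyl carbon of partner B, with Br9 bonded to it. Both reactants are neutral as drawn, and the product side holds a cation and an anion. N4-C6 forms and C6-Br9 breaks in the same step, which leaves a positive formal charge on N4 and Br9 as an anion.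

The forecaster reasoned that the ethoxy group would enrich N4 and make it a somewhat stronger nucleophile. It expected C6 to offer minimal resistance as a methyl carbon, and bromide should be a good leaving group. The forecaster argued that polar surroundings should stabilise the charge created from neutral partners. It assumed an entropic cost for bringing the two molecules together. The forecaster concluded with one figure for the barrier in free energy. It reasoned that the products would lie level with the reactants or modestly below them, so the transition state should be central. N4-C6 should be stretched beyond its final length, and C6-Br9 should be stretched beyond its reactant length. The forecaster concluded with one figure for each of these two lengths.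

Now the calculation. The path has a single stage. Its saddle point has a single imaginary frequency of 461i cm-1 and an angle N4-C6-Br9 of 180° at the transition state. What moves in that mode? Of the stretching of the two forming and breaking bonds in the imaginary mode, N4-C6 makes up 52%, and of the stretching of the two forming and breaking bonds in the imaginary mode, C6-Br9 makes up 48%.

Turn to the bond that forms. The optimised structures give an N4-C6 distance of 1.48 Å at the product end of the path and an N4-C6 distance of 2.18 Å at the transition state. The forecast of 2.10 Å for N4-C6 came out 0.08 Å too short, which counts as a hit. The bond that breaks is the next to ask about. The calculation has a C6-Br9 distance of 1.97 Å at the reactant end of the path and a C6-Br9 distance of 2.37 Å at the transition state. The forecast of 2.42 Å for C6-Br9 came out 0.05 Å too long, which counts as a hit.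

Next come the frontier orbitals of the two partners. Which pairing lies closer? The gap from the HOMO of partner B to the LUMO of partner A at B3LYP-D3(BJ)/ma-def2-SVP (with p functions on hydrogen), 7.0 eV, is larger than the gap from the HOMO of partner A to the LUMO of partner B at B3LYP-D3(BJ)/ma-def2-SVP (with p functions on hydrogen), 6.4 eV.

What does the step cost? Barriers are counted from the separated molecules; unless something else is named they are given in free energy (low modes after Grimme, 1 M), in a conductor-like polarizable continuum model of acetonitrile, at ωB97M-V/def2-TZVP//B3LYP-D3(BJ)/ma-def2-SVP (with p functions on hydrogen); the geometries were optimised in that medium too. The drawn step carries a reaction energy in free energy (low modes after Grimme, 1 M) between the separate, relaxed molecules of the two sides at ωB97M-V/def2-TZVP//B3LYP-D3(BJ)/ma-def2-SVP (with p functions on hydrogen) in a conductor-like polarizable continuum model of acetonitrile that comes to -13.3 kcal/mol. At this level the products lie further below the separated reactants than the forecaster expected. For the climb itself the calculation gives a barrier of 24.8 kcal/mol in free energy (low modes after Grimme, 1 M) above the separated molecules at ωB97M-V/def2-TZVP//B3LYP-D3(BJ)/ma-def2-SVP (with p functions on hydrogen) in a conductor-like polarizable continuum model of acetonitrile. The blind forecast of 22.0 kcal/mol for the barrier in free energy (low modes after Grimme, 1 M) above the separated molecules at ωB97M-V/def2-TZVP//B3LYP-D3(BJ)/ma-def2-SVP (with p functions on hydrogen) in a conductor-like polarizable continuum model of acetonitrile came out 2.8 kcal/mol too low.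

How far have the bonds come at the saddle point? By bond order is meant the Wiberg bond order in the IAO basis, by charge the IAO charge, at B3LYP-D3(BJ)/ma-def2-SVP (with p functions on hydrogen). Charges come next, each atom at two points of the path. The path runs from -0.36 e on N4 at the reactant end of the path to -0.21 e on N4 at the transition state. Next stand -0.41 e on C6 at the reactant end of the path and -0.26 e on C6 at the transition state. Then -0.12 e on Br9 at the reactant end of the path and -0.56 e on Br9 at the transition state complete the set. The bond orders are the last thing to read. The saddle point holds N4-C6 with a bond order of 0.31 and C6-Br9 with a bond order of 0.58. N4-C6 stands at 32% of its change in bond order, and C6-Br9 stands at 42% of its change in bond order. On average the two forming and breaking bonds stand at 37% of their change in bond order, with a synchronicity of 0.86 at the transition state. As to the position on the path, the blind forecast that the transition state would be central does not hold: the saddle point is early.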